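`CC[C:9](C(=O)OC)=[N+:5]=[N-:2].N#CC[C:7]#[CH:8]`

On the left of this step, C9 carries an ethyl group and a methyl ester group and is the carbon end of the diazo unit, with N5 in the middle and N2 at the terminus. On the right, C7 carries the cyanomethyl group, and C8 is the terminal alkyne carbon with its hydrogen. The reaction as drawn is `CC[C:9](C(=O)OC)=[N+:5]=[N-:2].N#CC[C:7]#[CH:8]>>CC[C@:9]1(C(=O)OC)[N:5]=[N:2][C:7](CC#N)=[CH:8]1`. The step drawn here, read from left to right, is a 1,3-dipolar cycloaddition of a diazo compound to an alkyne. C9-C8 forms between the ester-bearing carbon and the unsubstituted alkyne end, N2-C7 forms at the terminal nitrogen, C7-C8 goes from a triple to a double bond, and C9-N5 drops to a single bond, so a ring of five atoms closes with C9 as a quaternary carbon.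

What the drawing leaves open is the energy of all this. From the structures alone one would expect the ester group on C9 to stabilise the diazo compound by conjugation, which should raise the barrier. The forecaster reasoned that the ethyl group on C9 should raise it a little further. The forecaster judged that the cyanomethyl group on C7 would activate the alkyne mildly. The forecaster expected a strongly negative reaction energy from the gain of two strong sigma bonds, set against the loss of the conjugated diazo ester's stabilisation.

Unless something else is named, barriers are counted from the separated molecules and given in electronic energy, in the gas phase, at ωB97M-V/def2-TZVP//B3LYP-D3(BJ)/def2-SVP. On that count the calculation arrives at a barrier that comes to 15.3 kcal/mol above the separated molecules, in electronic energy at ωB97M-V/def2-TZVP//B3LYP-D3(BJ)/def2-SVP in the gas phase. Concerning the climb to the saddle point, the blind forecast of 18.0 kcal/mol for the barrier in electronic energy above the separated molecules at ωB97M-V/def2-TZVP//B3LYP-D3(BJ)/def2-SVP in the gas phase was 2.7 kcal/mol too high.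

That figure depends on its starting point. The two partners also form a complex, and this minimum offers a second zero for the same saddle point, which then carries a barrier that comes to 20.2 kcal/mol above the complex of the two partners, in electronic energy at ωB97M-V/def2-TZVP//B3LYP-D3(BJ)/def2-SVP in the gas phase. Counted from the complex of the two partners the barrier in electronic energy at B3LYP-D3(BJ)/def2-SVP in the gas phase is 7.3 kcal/mol higher than counted from the separated molecules. One caution: in a basis of this size each partner borrows the other's basis functions once the two are close, which lowers the complex and the transition state by a few kcal/mol against the separated molecules (basis-set superposition).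

The next variable is the method. The geometries now stay fixed while the functional and basis set change. The barrier in electronic energy above the separated molecules in the gas phase, always with the saddle point and the minima on both sides as optimised at B3LYP-D3(BJ)/def2-SVP, comes to 11.7 kcal/mol at B3LYP-D3(BJ)/def2-SVP, 14.6 kcal/mol at B3LYP-D3(BJ)/def2-TZVP, 15.2 kcal/mol at M06-2X/6-311+G(d,p), 17.8 kcal/mol at ωB97X-D/def2-TZVP and 15.3 kcal/mol at ωB97M-V/def2-TZVP. Against the geometry's own level, from B3LYP-D3(BJ)/def2-SVP to B3LYP-D3(BJ)/def2-TZVP//B3LYP-D3(BJ)/def2-SVP the barrier, counted from the separated molecules, rises by 2.9 kcal/mol; both barriers are in electronic energy in the gas phase. With the functional changed as well, from B3LYP-D3(BJ)/def2-SVP to M06-2X/6-311+G(d,p)//B3LYP-D3(BJ)/def2-SVP the barrier, counted from the separated molecules, rises by 3.5 kcal/mol; both barriers are in electronic energy in the gas phase. With another functional, from B3LYP-D3(BJ)/def2-SVP to ωB97X-D/def2-TZVP//B3LYP-D3(BJ)/def2-SVP the barrier, counted from the separated molecules, rises by 6.1 kcal/mol; both barriers are in electronic energy in the gas phase.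

The path ends in the ring. It leads to a reaction energy of -47.4 kcal/mol between the minima at the two ends of the path, in electronic energy at ωB97M-V/def2-TZVP//B3LYP-D3(BJ)/def2-SVP in the gas phase. A second level gives a reaction energy of -41.8 kcal/mol between the minima at the two ends of the path, in electronic energy at B3LYP-D3(BJ)/def2-SVP in the gas phase. The separated species have a reaction energy of -52.3 kcal/mol between the separate, relaxed molecules of the two sides, in electronic energy at ωB97M-V/def2-TZVP//B3LYP-D3(BJ)/def2-SVP in the gas phase. The blind forecast of -37.0 kcal/mol for the reaction energy in electronic energy between the separate, relaxed molecules of the two sides at ωB97M-V/def2-TZVP//B3LYP-D3(BJ)/def2-SVP in the gas phase was 15.3 kcal/mol too high.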